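I start with what the forecaster had. It saw the structures, the bonds that change, the level and the medium. It saw no number of the calculation. I write the same drawing down: `[N-:2]=[N+:1]=[O:7].CCC(=O)/[CH:6]=[CH:5]/C>>CCC(=O)[C@H:6]1[N:2]=[N:1][O:7][C@@H:5]1C`. The step drawn here, read from left to right, is a 1,3-dipolar cycloaddition of nitrous oxide to an alkene. Partner A is `[N-:2]=[N+:1]=[O:7]`, which bears N1, N2 and O7, and partner B is `C/[CH:5]=[CH:6]/C(=O)CC`, which bears C5 and C6.

I read the drawing slowly. In partner A, N2 carries the formal minus charge and N1 the formal plus. O7 is the other end of that chain. In partner B, C6 bears the ketone carbonyl and C5 bears a methyl group. Two bonds form: O7-C5 and N2-C6. C5-C6 drops to a single bond. O7-N1 drops to a single bond. The product holds a five-membered ring. That much is certain from the drawing alone.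

Now the forecaster's reasoning, step by step. The forecaster reasoned that partner A would be a reluctant dipole, with strong bonds and poor polarizability. It reasoned that the ring would gain little until both new bonds were far advanced. It concluded that the barrier above the complex of the two partners should be high. The forecaster argued, mistakenly, that the ketone on C6 would help the terminal nitrogen attack C6, when in fact the ketone makes C5 the electrophilic end of the alkene. It reasoned that the methyl group on C5 would hold O7-C5 back. It also judged oxygen to be the less reactive end of the dipole. The forecaster expected N2-C6 to be the shorter of the two distances at the transition state. It reasoned that the ring closure would be strongly downhill in enthalpy and that the dipole would resist bending. The forecaster expected a central transition state from that balance.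

I take the geometry first, then bond orders and charges, then energies. The saddle point is s-cis: the carbonyl oxygen on C6 lies on the same side of its bond to C6 as the double bond C5-C6. The reacting atoms form a ring of five atoms there.

Start with the oxygen end. The calculation finds an O7-C5 distance of 2.01 Å at the transition state. The forecast of 2.35 Å for O7-C5 came out 0.34 Å too long.

The nitrogen end is next. Its optimised distance is an N2-C6 distance of 2.06 Å. The forecast of 2.05 Å for N2-C6 came out 0.01 Å too short, which counts as a hit.

For reference I need the closed ring, which has an O7-C5 distance of 1.45 Å at the product end of the path and an N2-C6 distance of 1.48 Å.

Distances alone leave me short of a measure of progress. I switch to bond orders. The charges are IAO charges and the bond orders are of Wiberg's kind, in the IAO basis, at B3LYP-D3(BJ)/def2-SVP. The bond order of O7-C5 at the transition state, 0.36, and that of N2-C6, 0.41, are about the same. The bonds inside the partners carry a bond order of 1.41 for C5-C6 at the transition state, a bond order of 1.38 for O7-N1 and a bond order of 2.10 for N2-N1. Now the forming bonds as a share of their whole change. O7-C5 stands at 40% of its change in bond order, and N2-C6 stands at 42% of its change in bond order. On average the two forming bonds stand at 41% of their change in bond order.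

Where on the path does that put the saddle point? The blind forecast that the transition state would be central holds: the transition state is central. Along the path the bonds change in one stage.

Charge comes next. Partner A has taken up 0.14 e of charge at the transition state, and partner B has given up 0.14 e of charge at the transition state. On the alkene carbons I set C5 with a charge of -0.06 e at the reactant end of the path beside C5 with a charge of -0.01 e at the transition state. For the neighbouring carbon I set C6 with a charge of -0.23 e at the reactant end of the path beside C6 with a charge of -0.20 e at the transition state.

Energies are all that remain. Unless the sentence names something else, read every energy as free energy (low modes after Grimme, 1 M) at ωB97M-V/def2-TZVP on geometries from B3LYP-D3(BJ)/def2-SVP in the gas phase and every barrier as measured from the complex of the two partners.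

The cost of reshaping each partner comes first. The electronic distortion energy of partner B at B3LYP-D3(BJ)/def2-SVP in the gas phase, 8.7 kcal/mol, is smaller than that of partner A, 34.7 kcal/mol. Against that cost the calculation sets an electronic interaction energy of -21.2 kcal/mol between the two distorted partners at the transition state at B3LYP-D3(BJ)/def2-SVP in the gas phase.

Then the two ends of the step. Between them the calculation places a reaction energy that comes to -1.9 kcal/mol between the minima at the two ends of the path, in free energy (low modes after Grimme, 1 M) at ωB97M-V/def2-TZVP//B3LYP-D3(BJ)/def2-SVP in the gas phase.

One number is left, the climb from the complex. Level after level on the same structures (the saddle point and the minima on both sides, from B3LYP-D3(BJ)/def2-SVP), the barrier in free energy (low modes after Grimme, 1 M) above the complex of the two partners in the gas phase reads 29.4 kcal/mol at B3LYP-D3(BJ)/def2-SVP, 35.6 kcal/mol at M06-2X/def2-TZVP, 33.0 kcal/mol at ωB97X-D/def2-SVP, 35.3 kcal/mol at ωB97X-D/def2-TZVP and 32.9 kcal/mol at ωB97M-V/def2-TZVP. The blind forecast of 35.0 kcal/mol for the barrier in free energy (low modes after Grimme, 1 M) above the complex of the two partners at ωB97M-V/def2-TZVP//B3LYP-D3(BJ)/def2-SVP in the gas phase came out 2.1 kcal/mol too high.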